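Drawn out, the reaction of the methyl member is `CC(=O)/[CH:4]=[N+:3](\C)[CH2-:7].C[CH:5]=[CH2:6]>>CC(=O)[C@H:4]1[N:3](C)[CH2:7][C@H:5](C)[CH2:6]1`. The first partner carries an acetyl group on C4 and a methyl group on N3, and C7 is a methylene end joined to N3. In the alkene, C6 is a methylene end and C5 bears the substituent. The bonds C4-C6 and C7-C5 form, and the product holds a five-membered ring. The one change between the members is the group on C5: a methyl group in one, a trifluoromethyl group in the other. That group sits directly on C5, where C7-C5 forms, and next to C6, where C4-C6 forms.

The forecaster assumed that the partner holding C4 and C7 would react best with alkenes whose empty orbital lies low. The forecaster expected a methyl group to raise that orbital slightly and weaken the interaction at the transition state. It reasoned that a trifluoromethyl group would lower that orbital and lower the barrier. It also reasoned that C6 would become the more electrophilic end and that C4 would be the less nucleophilic terminus. The forecaster thought that this imperfect match would lose part of the activation. The forecaster concluded that the trifluoromethyl member should have the lower barrier and put a figure on the gap.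

Energies are given in electronic energy at ωB97M-V/def2-TZVP//B3LYP-D3(BJ)/def2-SVP in the gas phase, unless something else is named, and a barrier is counted from the separated molecules. On the direction of the effect, the blind forecast that the trifluoromethyl member would have the lower barrier holds: the barrier in electronic energy above the separated molecules at ωB97M-V/def2-TZVP//B3LYP-D3(BJ)/def2-SVP in the gas phase for the trifluoromethyl member, -1.2 kcal/mol, is lower than that for the methyl member, 5.0 kcal/mol. The blind forecast of 3.0 kcal/mol for the gap by which the trifluoromethyl member would lie below the other, both barriers taken in electronic energy above the separated molecules at ωB97M-V/def2-TZVP//B3LYP-D3(BJ)/def2-SVP in the gas phase, came out 3.2 kcal/mol too small. From one member to the other, the barrier in electronic energy above the separated molecules at ωB97M-V/def2-TZVP//B3LYP-D3(BJ)/def2-SVP in the gas phase of the trifluoromethyl member lies 6.2 kcal/mol below that of the methyl member.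

For the transition states, the charges are IAO charges and the bond orders are of Wiberg's kind, in the IAO basis, at B3LYP-D3(BJ)/def2-SVP. In the calculation, the transition state is early in both members. The questions begin with the two forming bonds, C7-C5 and C4-C6. In the trifluoromethyl member, C7-C5 and C4-C6 are about equally far along at the transition state of the trifluoromethyl member. How evenly do the bonds change across the pair? The synchronicity at the transition state of the methyl member, 0.87, is smaller than that at the transition state of the trifluoromethyl member, 0.99. Across the two members, the two members are about the same in the mean share of their change in bond order that the two forming bonds have made, the charge on C4 and the charge on C7, all at the transition state.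

The charge at C5, the atom carrying the varied group, comes next. The charge on C5 at the transition state of the trifluoromethyl member, -0.24 e, is more negative than that at the transition state of the methyl member, -0.15 e. At the neighbouring atom, the charge on C6 at the transition state of the methyl member, -0.31 e, is more negative than that at the transition state of the trifluoromethyl member, -0.28 e.

The step ends at `CC(=O)[C@@H]1C[C@@H](C)CN1C` in one member and at `CC(=O)[C@H]1C[C@H](C(F)(F)F)CN1C` in the other. The reaction energy in electronic energy between the separate, relaxed molecules of the two sides at ωB97M-V/def2-TZVP//B3LYP-D3(BJ)/def2-SVP in the gas phase for the methyl member, -60.8 kcal/mol, and that for the trifluoromethyl member, -61.4 kcal/mol, are about the same. One further pair of barriers remains. The barrier in electronic energy above the separated molecules at B3LYP-D3(BJ)/def2-SVP in the gas phase for the trifluoromethyl member, -4.6 kcal/mol, is lower than that for the methyl member, 1.8 kcal/mol.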